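Looking at `c1ccc2c(c1)cc(cc2)C(NC[C@H]1CN(C[C:6]#[CH:3])CCC1)=O.c1c(F)ccc(C[N:8]=[N+:2]=[N-:1])c1>>[C@H]1(CNC(c2cc3c(cc2)cccc3)=O)CN(CCC1)C[c:6]1[n:1][n:2][n:8](Cc2ccc(cc2)F)[cH:3]1`, the forecaster thought that the alkyne was unactivated. The forecaster had the drawings, the changing bonds, the method and what was asked, and no number. The drawing shows a cycloaddition of an azide to a terminal alkyne that gives the 1,4-triazole.

Let us read the drawing slowly at the board. C3 is the terminal alkyne carbon with its hydrogen, and C6 carries the methylene group that joins the alkyne to the ring nitrogen. N8 is the azide nitrogen bearing the fluorobenzyl group, N1 is the terminal azide nitrogen, and N2 stands between them. Two bonds form, C3-N8 and C6-N1. The product holds a five-membered triazole ring.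

Now we go back to the forecaster's line of thought. It reasoned that the methylene group offered no conjugation to the alkyne. The forecaster judged the benzyl group close to a plain alkyl group, and it thought that the distant fluorine would do very little. The forecaster assumed that the remote naphthalene amide and the piperidine ring should not touch the reacting atoms electronically. It reasoned that their size should allow some dispersion contact with the fluorobenzyl ring, and that this contact would trim the barrier slightly. The forecaster reasoned that the main cost would be bending the azide and the alkyne away from linearity. From these points the forecaster inferred a figure for the barrier.

The forecaster argued that the terminal nitrogen N1 had no substituent and that it could approach C6 closely. It thought that N8 would be the more reluctant partner, since it would have to rehybridise and carried the benzyl group. The forecaster concluded that C6-N1 would be the shorter forming bond and C3-N8 the longer one.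

Now we turn to the calculation. On the board we note the setting: gas-phase electronic energy, with barriers counted from the separate molecules. Geometries and energies were computed with OrbMol v2, a neural network potential. The potential imitates ωB97M-V/def2-TZVPD. A small network trained on similar steps at the potential's target DFT level corrected geometries and energies alike.

How high is the climb? The computation gives a barrier that comes to 13.6 kcal/mol. The blind forecast of 19.0 kcal/mol for the barrier was 5.4 kcal/mol too high. Next on the board comes a -81.6 kcal/mol reaction energy between the separate, relaxed molecules of the two sides. One starting conformer underlies the barrier.

What does the saddle point look like? We need one convention here: charges and Wiberg bond orders come from GFN2-xTB. The two new contacts show a C3-N8 bond order of 0.27 at the saddle point and a C6-N1 bond order of 0.27. Across the alkyne we find a C3-C6 bond order of 2.58. Within the azide we find an N8-N2 bond order of 1.45 and an N2-N1 bond order of 2.10.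

Now for the two forming bonds themselves. In the product we find C3-N8 at 1.35 Å at the product end of the path, and at the saddle point the optimised structure has C3-N8 of length 2.11 Å at the saddle point. The guess of 2.19 Å for C3-N8 lay 0.08 Å too long. For the other new bond, the product has a C6-N1 separation of 1.36 Å at the product end. C3-N8 at the transition state, 2.11 Å, is shorter than C6-N1, 2.17 Å. The forecaster's guess that C6-N1 would be the shorter forming bond did not hold. The blind forecast of 2.13 Å for C6-N1 at the saddle came out 0.04 Å too short.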